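Let us put the two molecules on the board and read the reacting atoms: `c1c2c(ccc1)C(=O)C(OC[C:7]#[CH:4])=C/C2=N\c1ccccc1.c1(ccc([N:2]=[N+:8]=[N-:9])cc1)OC>>c12C(=O)C(=C/C(c1cccc2)=N\c1ccccc1)OC[c:7]1[n:9][n:8][n:2](-c2ccc(cc2)OC)[cH:4]1`. C4 is the terminal alkyne carbon and carries one hydrogen. C7 is its neighbour, and it carries a methylene group that links through oxygen to the ring system of the substrate. On the azide, N2 carries the aryl ring with its methoxy group, N8 is the central nitrogen and N9 is the terminal one. The drawing shows a cycloaddition of an azide to a terminal alkyne that gives the 1,4-triazole. Two bonds form, C4-N2 and C7-N9. The product has a ring of five atoms.

What should we anticipate from the drawing? The forecaster was given the structures, the changing bonds, the method and what was asked, but no number. It reasoned that the alkyne was not directly activated. It thought that the methoxy group would barely affect the barrier. The forecaster expected the cost to come chiefly from bending the azide and the alkyne. Contact between the flat ring surfaces of the partners should be partly lost in the reactive arrangement, and that loss should add to the barrier.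

For the forming bonds, the forecaster reasoned that N9 would carry much of the reactive density of the dipole. It mistakenly judged that N2 would be less nucleophilic, whereas in an azide the substituted nitrogen is the nucleophilic end. The forecaster expected C7-N9 to be shorter than C4-N2 in the transition state. The substituent at C7 should lengthen C7-N9 slightly and should leave that relation intact. Both energies and geometries were computed with OrbMol v2, which is a neural network potential. The potential was built to copy ωB97M-V with def2-TZVPD. Geometries and energies both carry a correction from a small network trained on related steps at the potential's target DFT level.

Now we go to the saddle point. The computed structure has C4-N2 measuring 2.12 Å and C7-N9 at 2.15 Å in the transition structure. For C4-N2, the guess of 2.23 Å for C4-N2 turned out 0.11 Å too long. The guess of 2.12 Å for C7-N9 came out 0.03 Å too short.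

We also want the electronic picture of these bonds. GFN2-xTB supplied both the charges and the Wiberg bond orders. The two forming bonds stand at a bond order of 0.25 for C4-N2 in the transition state and a bond order of 0.26 for C7-N9. The alkyne unit shows a bond order of 2.58 for C4-C7. Within the azide we read a bond order of 1.45 for N2-N8 and a bond order of 2.08 for N8-N9.

Next we ask how high the step stands. Counting starts at the complex of the two partners, in gas-phase electronic energy. This step faces an activation barrier of 20.7 kcal/mol. The blind forecast of 23.0 kcal/mol for the barrier was 2.3 kcal/mol too high. For the product we write down a reaction energy that comes to -69.8 kcal/mol from start to end of the path. Only one starting arrangement and conformer of the partners was followed.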